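What is the barrier of the step `COc1ccc([Se@@:1]([CH2:9][CH3:6])=[O:5])cc1>>[CH2:6]=[CH2:9].COc1ccc([Se:1][OH:5])cc1`, and how many different numbers can rightly carry that name?

The bonds to be made and broken come straight from the labels: H6-O5 forms, H6-C6 breaks and C9-Se1 breaks. That makes one bond formed and two broken. O5 stays bonded to Se1 and takes up H6, while Se1-O5 drops to a single bond, C6-C9 rises to a double bond and the two carbons leave as one small molecule. The aryl ring with its methoxy group stays on Se1 and is untouched by these changes.

The step drawn here, read from left to right, is a selenoxide syn elimination.

Three questions remain open. How high is the saddle point above the reactant? What becomes of that height when another kind of energy is used in place of the bare electronic energy? What becomes of it when the same geometries are taken to other levels?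

Energies are given in electronic energy at ωB97M-V/def2-TZVP//B3LYP-D3(BJ)/def2-SVP in the gas phase, unless something else is named, and a barrier is counted from the reactant at its lowest located minimum. On this footing the step has a barrier of 27.2 kcal/mol in electronic energy above the reactant at its lowest located minimum at ωB97M-V/def2-TZVP//B3LYP-D3(BJ)/def2-SVP in the gas phase.

The kinds of energy come next, starting with the vibrational zero point. The step then shows a barrier of 23.7 kcal/mol in electronic energy with zero-point energy above the reactant at its lowest located minimum at ωB97M-V/def2-TZVP//B3LYP-D3(BJ)/def2-SVP in the gas phase. Going from electronic energy to electronic energy with zero-point energy at B3LYP-D3(BJ)/def2-SVP in the gas phase lowers the barrier, counted from the reactant at its lowest located minimum, by 3.5 kcal/mol.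

The enthalpy of activation is the difference in enthalpy between the saddle point and the reactant, which adds the thermal energy of motion and the pressure-volume term to the electronic and zero-point energy of each. For this step the calculation arrives at a barrier of 23.4 kcal/mol in enthalpy above the reactant at its lowest located minimum at ωB97M-V/def2-TZVP//B3LYP-D3(BJ)/def2-SVP in the gas phase. Going from electronic energy to enthalpy at B3LYP-D3(BJ)/def2-SVP in the gas phase lowers the barrier, counted from the reactant at its lowest located minimum, by 3.8 kcal/mol.

Free energy is the next kind, and the harmonic treatment yields a barrier of 23.9 kcal/mol in free energy (harmonic, 1 atm) above the reactant at its lowest located minimum at ωB97M-V/def2-TZVP//B3LYP-D3(BJ)/def2-SVP in the gas phase. Going from electronic energy to free energy (harmonic, 1 atm) at B3LYP-D3(BJ)/def2-SVP in the gas phase lowers the barrier, counted from the reactant at its lowest located minimum, by 3.3 kcal/mol. A change of standard state gives a barrier of 23.9 kcal/mol in free energy (harmonic, 1 M) above the reactant at its lowest located minimum at ωB97M-V/def2-TZVP//B3LYP-D3(BJ)/def2-SVP in the gas phase.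

The treatment of the low modes is the remaining choice, and it brings a barrier of 24.0 kcal/mol in free energy (low modes after Grimme, 1 atm) above the reactant at its lowest located minimum at ωB97M-V/def2-TZVP//B3LYP-D3(BJ)/def2-SVP in the gas phase. Going from electronic energy to free energy (low modes after Grimme, 1 atm) at B3LYP-D3(BJ)/def2-SVP in the gas phase lowers the barrier, counted from the reactant at its lowest located minimum, by 3.2 kcal/mol. With the other standard state, the same treatment gives a barrier of 24.0 kcal/mol in free energy (low modes after Grimme, 1 M) above the reactant at its lowest located minimum at ωB97M-V/def2-TZVP//B3LYP-D3(BJ)/def2-SVP in the gas phase.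

Now the geometries stay as they are, while the level changes. On the geometries optimised at B3LYP-D3(BJ)/def2-SVP, the saddle point's and those of the minima on both sides, the barrier in electronic energy above the reactant at its lowest located minimum in the gas phase comes to 19.4 kcal/mol at B3LYP-D3(BJ)/def2-SVP, 25.5 kcal/mol at M06-2X/6-31G(d), 26.2 kcal/mol at M06-2X/def2-TZVP and 27.2 kcal/mol at ωB97M-V/def2-TZVP. Seen from the geometry's own level, going from B3LYP-D3(BJ)/def2-SVP to M06-2X/6-31G(d)//B3LYP-D3(BJ)/def2-SVP, in electronic energy in the gas phase, raises the barrier, counted from the reactant at its lowest located minimum, by 6.1 kcal/mol. Likewise, going from B3LYP-D3(BJ)/def2-SVP to M06-2X/def2-TZVP//B3LYP-D3(BJ)/def2-SVP, in electronic energy in the gas phase, raises the barrier, counted from the reactant at its lowest located minimum, by 6.8 kcal/mol.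

Where does the step lead, once the former H6 sits on O5 and the two carbons have gone? The step has a reaction energy in electronic energy between the minima at the two ends of the path at ωB97M-V/def2-TZVP//B3LYP-D3(BJ)/def2-SVP in the gas phase that comes to 1.3 kcal/mol. The path also has a reaction energy in electronic energy between the minima at the two ends of the path at B3LYP-D3(BJ)/def2-SVP in the gas phase that comes to -0.6 kcal/mol.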